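`C[C:4]([O:2][C@@H:7](c1ccc(F)cc1)[CH:9]=[CH2:3])=[NH:6]`

To make: N6-C3. To break: O2-C7. The step, with its labelled atoms: `C[C:4]([O:2][C@@H:7](c1ccc(F)cc1)[CH:9]=[CH2:3])=[NH:6]>>C[C:4](=[O:2])[NH:6][CH2:3]/[CH:9]=[CH:7]/c1ccc(F)cc1`. The step drawn here, read from left to right, is a [3,3]-sigmatropic rearrangement of an allylic imidate to an amide (the Overman type).

The reactant is an imidate. C4 carries a methyl group, a double bond to N6 and a single bond to O2, and N6 carries one hydrogen. O2 links C4 to C7, a stereocentre that also bears one hydrogen, a para-fluorophenyl group and C9. C9 has one hydrogen and a double bond to C3, a methylene end. The product is an amide, with N6 now standing between C4 and C3 and still bearing one hydrogen. On the heteroatom side, C4-O2 rises to a double bond and N6-C4 drops to a single bond. On the carbon side, C9-C3 drops to a single bond and C7-C9 rises to a double bond. C3 is a methylene group attached to N6 in the product. C7 is now an alkene carbon with one hydrogen and the para-fluorophenyl group, and the stereocentre of the reactant is gone. The new alkene is drawn trans, with C3 and the para-fluorophenyl group on opposite sides.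

Every barrier here is an electronic energy at B3LYP-D3(BJ)/def2-SVP; the zero of every barrier is the reactant at its lowest located minimum; a solvent model enters by single points alone, on the geometries optimised in the gas phase. From the gas phase to a conductor-like polarizable continuum model of acetonitrile this step's barrier goes from 30.7 kcal/mol to 29.4 kcal/mol; that makes a shift of -1.3 kcal/mol. In the class as counted, 395 steps, the median shift of the barrier is -1.9 kcal/mol; eight of ten lie between -3.3 kcal/mol and -0.4 kcal/mol; this step is one of the counted; it lies within that span. Where a further step of this class comes in, the barrier in the gas phase less 1.9 kcal/mol serves as the estimate of the one in the conductor-like model of acetonitrile, the margin being 1.5 kcal/mol, the span's greatest distance from the median; the margin is on the shift alone, not on how true the continuum model is; at 1.5 kcal/mol the margin is over half of the median's 1.9 kcal/mol: the rule says which way the barrier shifts rather than how far. Carried out on this step, the rule gives 30.7 kcal/mol less 1.9 kcal/mol, that is 28.8 kcal/mol; the barrier computed in the conductor-like model of acetonitrile is 29.4 kcal/mol, and that leaves 0.6 kcal/mol, inside the margin; had nothing been taken off, 1.3 kcal/mol would lie between the two.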